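Which bonds have to be made and broken in the step `COC(=O)C[N-:5]/[N+:8](C)=[N:3]/C.C[CH:6]=[CH2:2]>>COC(=O)C[N:5]1[N:8](C)[N:3](C)[CH2:2][C@@H:6]1C`, and where does the shift of its barrier stand in its class? As drawn, from left to right, this step is a 1,3-dipolar cycloaddition of an azimine to an alkene. N3-C2 and N5-C6 are the two bonds that form, N3-N8 drops to a single bond, and C2-C6 drops to a single bond. The azimine `C/[N:3]=[N+:8](\C)[N-:5]CC(=O)OC` is an open chain of three nitrogens, N5, N8 and N3. N5 carries the formal negative charge and a methylene group bearing the methyl ester; N8 carries the formal positive charge and a methyl group; N3 carries a methyl group. The alkene is propene, `[CH2:2]=[CH:6]C`: C2 is its methylene end, and C6 carries the methyl group and one hydrogen. The product `COC(=O)C[N:5]1[C@@H:6](C)[CH2:2][N:3](C)[N:8]1C` is a neutral saturated ring of five atoms, three nitrogens and two carbons, in which C6 is a stereocentre, drawn as one configuration. At the saddle point the reacting atoms form a ring of five atoms, and the arrangement is exo, with methyl as the reference group on the alkene. Each barrier stands above the separated molecules; the barriers told here are electronic energies, all at B3LYP-D3(BJ)/def2-SVP; a solvent model enters by single points alone, on the geometries optimised in the gas phase. This step's barrier is 21.2 kcal/mol in a conductor-like polarizable continuum model of acetonitrile and 20.7 kcal/mol in the SMD (solvation model based on density) continuum model of acetonitrile, and the shift is -0.5 kcal/mol. In the class as counted, 224 steps, the barrier shifts by a median of -0.7 kcal/mol, in eight of ten steps by -1.2 kcal/mol to -0.3 kcal/mol; this step is one of the counted; it lies within that span. As for a further step of this class, the estimate of the barrier in the SMD model of acetonitrile is the value in the conductor-like model of acetonitrile less 0.7 kcal/mol, in most cases within 0.5 kcal/mol (so far does the span reach from its median); that margin is on the change of model alone; more than half of the median shift is margin here (0.5 kcal/mol of 0.7 kcal/mol): the direction carries to a further step, the size much less so. Taking this step as the case, 21.2 kcal/mol less 0.7 kcal/mol is 20.5 kcal/mol; the calculation in the SMD model of acetonitrile gives 20.7 kcal/mol; the two lie 0.2 kcal/mol apart, inside the margin; without the 0.7 kcal/mol of the rule the gap is 0.5 kcal/mol.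

How often such an estimate holds was counted on some computed cases of the class; for further cases it may hold less often.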